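Notes to self on this one. The forecaster saw the structures, the bonds that change and what was asked, and it saw no number of the calculation.

The step as drawn: `CO[c:8]1c(c2c([c:7]([O:5][C:6](C)(C)[CH:4]=[CH2:1])[cH:2]1)CN(C2=O)c1cc(c(cc1)Cl)Cl)C>>N1(c2ccc(Cl)c(c2)Cl)C(=O)C2C(=[C:8](OC)[C@H:2]([C:7](=[O:5])C=2C1)[CH2:1][CH:4]=[C:6](C)C)C`. As drawn, the step is a Claisen rearrangement of an allyl aryl ether.

Reading the reactant: C7 carries O5, and O5 carries C6. C6 bears two methyl groups and the vinyl group made of C4 and C1. C2 is the ring carbon with a hydrogen, set between C7 and C8, and C8 bears the methoxy group. C1-C2 forms and C6-O5 breaks. In the product O5-C7 turns into a double bond and C4-C6 becomes double. C7-C2 becomes single, C2-C8 turns into a single bond and C1-C4 falls to a single bond.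

The forecaster reasoned that losing the benzene ring in the product should raise the barrier. The forecaster argued that the two methyl groups on C6 would weaken the carbon-oxygen bond, which should bring the barrier down. It also expected them to stabilise allyl-cation-like positive charge on the migrating part. The methoxy group next to C2 was thought to help slightly by making that carbon more nucleophilic. The forecaster judged the lactam carbonyl and the dichlorophenyl group remote, with modest help to the aryloxy-like part. For the geometry it expected a dissociative transition state, with bond breaking running ahead of bond making. The forecaster expected C6-O5 to be stretched well beyond a normal single bond. It reasoned that C1, an unhindered methylene end, would attack only weakly, and that C1-C2 would stay long.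

Now the calculation. OrbMol v2 (a neural network potential) provided both geometries and energies. Counting starts at the starting minimum, with gas-phase electronic energy.

For the step overall the computation finds a reaction energy of 8.2 kcal/mol, between the path's two minima. The climb to the saddle point comes out as a 33.5 kcal/mol barrier. The blind guess of 30.0 kcal/mol for the barrier was 3.5 kcal/mol too low. One starting conformer underlies the barrier.

On to the geometry of the saddle point. The Wiberg bond orders stem from GFN2-xTB. Around C2 the transition state has a C7-C2 bond order of 1.18 at the transition state and a C2-C8 bond order of 1.24. At the oxygen it has an O5-C7 bond order of 1.44. The two bonds of the allyl unit show a C4-C6 bond order of 1.41 and a C1-C4 bond order of 1.49.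

Take the bond that breaks: the calculation yields C6-O5 of length 1.45 Å at the start of the path. The saddle point shows a C6-O5 bond order of 0.25 at the transition state and C6-O5 at 2.16 Å at the saddle point. The forecast of 2.38 Å for C6-O5 lay 0.22 Å too long.

The bond that forms appears as C1-C2 at 1.57 Å at the product end of the path. The saddle point shows a C1-C2 bond order of 0.33 in the transition state and C1-C2 at 2.19 Å at the transition state. The guess of 2.45 Å for C1-C2 came out 0.26 Å too long. The potential imitates ωB97M-V in def2-TZVPD. A correction fitted to DFT on steps of this kind lowered the energy of the saddle point by three tenths of a kcal/mol.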